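The bonds to be made in `Cl[C:2](=[CH2:9])[CH:6]=[O:5].C1C[CH:1]=[CH:4]O1>>Cl[C:2]1=[CH:6][O:5][C@@H:1]2CCO[C@@H:4]2[CH2:9]1` are C9-C4 and O5-C1. As drawn, from left to right, this step is a hetero-Diels-Alder reaction of a heterodiene with an alkene. The heterodiene `[CH2:9]=[C:2](Cl)[CH:6]=[O:5]` is an unsaturated aldehyde: its four-atom chain runs from the methylene end C9 through C2, which bears the chlorine, to the aldehyde carbon C6 and its oxygen O5. The alkene `[CH:1]1=[CH:4]OCC1` is a five-membered cyclic enol ether whose double bond joins C4 and C1. C4 carries the ring oxygen, C1 carries a ring methylene group, and each of these two carbons bears one hydrogen. In the same step C9-C2, C6-O5 and C4-C1 each drop to a single bond, and C2-C6 rises to a double bond. The product `Cl[C:2]1=[CH:6][O:5][C@@H:1]2CCO[C@@H:4]2[CH2:9]1` has a new six-membered ring of C2, C6, O5, C1, C4 and C9, fused to the five-membered ring at C4-C1. In it the chlorine stands on the new double bond at C2, C1 bears O5 beside its ring methylene group, and C4 bears C9 beside the ring oxygen. Measured from the separated molecules, the two barriers share one level, B3LYP-D3(BJ)/def2-SVP in the gas phase, which also gave geometries and harmonic frequencies; in this class two molecules meet at the saddle point. Zero-point energy is what a molecule's vibrations keep at absolute zero; a barrier takes in its change from starting point to saddle point. This step's barrier goes from 17.0 kcal/mol in electronic energy to 18.7 kcal/mol with zero-point energy: by +1.7 kcal/mol. +1.7 kcal/mol is the median correction over 153 of the class's steps, and +1.4 kcal/mol to +2.0 kcal/mol holds four in five of them; the step told here lies inside that range. A margin of 0.3 kcal/mol around the electronic barrier plus 1.7 kcal/mol took in at least four in five of these steps: keep it for a further step. For this step the sum is 18.7 kcal/mol, the computed barrier 18.7 kcal/mol: a gap of 0.0 kcal/mol, inside the margin. B3LYP-D3(BJ)/def2-SVP puts this step's electronic barrier too low: on the same geometries ωB97M-V/def2-TZVP gives 24.2 kcal/mol.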